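`COC(=O)[CH:1]=[N+:5]=[N-:7].COc1ccc([N:8]=[C:9]=[S:4])cc1`

The bonds to be made are C1-S4 and N7-C9, in this reaction as drawn: `COC(=O)[CH:1]=[N+:5]=[N-:7].COc1ccc([N:8]=[C:9]=[S:4])cc1>>COC(=O)[C@H:1]1[N:5]=[N:7]/[C:9](=[N:8]\c2ccc(OC)cc2)[S:4]1`. No bond breaks outright in the drawing: C1-N5 drops to a single bond and S4-C9 drops to a single bond, while N5-N7 and N8-C9 are drawn double on both sides. The new ring runs through C1, N5, N7, C9 and S4. As drawn, from left to right, this step is a 1,3-dipolar cycloaddition of a diazo compound to an isothiocyanate. This way round at the carbon-sulfur double bond is one of several ways in which these two partners could add: at either double bond of the isothiocyanate group, and either way round at each; calculation alone does not settle which way such partners take in an experiment.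

To keep the molecules apart, partner A is `COC(=O)[CH:1]=[N+:5]=[N-:7]`, which bears C1, N5 and N7, and partner B is `COc1ccc([N:8]=[C:9]=[S:4])cc1`, which bears S4, N8 and C9. C1 bears one hydrogen and the ester group, and N7 is the open end of the chain that starts at C1. In the other molecule, C9 sits between S4 and N8, and N8 carries the ring with the methoxy group. Both ends of each reacting chain have to find a partner, and that raises the obvious questions. Do the two new bonds grow at one pace, or does one run ahead? How far has each come at the transition state? Which molecule hands charge to which? How high is the climb, and where does the step end?

For what comes next, bond orders are Wiberg bond orders in the IAO basis and charges are IAO charges, at B3LYP-D3(BJ)/def2-SVP. The optimised saddle point has 2.37 Å for C1-S4 and 2.01 Å for N7-C9 at the transition state. For comparison, the finished ring has C1-S4 at 1.83 Å at the product end of the path and N7-C9 at 1.44 Å. As for bond order, the bond order of C1-S4 at the transition state, 0.41, and that of N7-C9, 0.43, are about the same. On average the two forming bonds stand at 42% of their change in bond order at the transition state, and this is a central transition state. The old bonds are on the move as well, with C1-N5 with a bond order of 1.27 at the transition state and S4-C9 with a bond order of 1.45. Along the path C1-S4 and N7-C9 change together, with a synchronicity of 0.99 at the transition state. Along the path the bonds change in one stage.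

Now the direction of charge flow. The gap from the HOMO of partner B to the LUMO of partner A at B3LYP-D3(BJ)/def2-SVP, 3.9 eV, is smaller than the gap from the HOMO of partner A to the LUMO of partner B at B3LYP-D3(BJ)/def2-SVP, 5.7 eV. Partner A has given up 0.08 e of charge at the transition state, and partner B has taken up 0.08 e of charge at the transition state. At the carbon end of partner A, the path opens with a charge of -0.28 e on C1 at the reactant end of the path and reaches a charge of -0.13 e on C1 at the transition state.

That leaves the cost of the step. Energies are given in electronic energy at PBE0-D3(BJ)/def2-SVP//B3LYP-D3(BJ)/def2-SVP in the gas phase and a barrier is counted from the complex of the two partners, unless something else is named. The climb comes out as a 36.5 kcal/mol barrier above the complex of the two partners, in electronic energy at PBE0-D3(BJ)/def2-SVP//B3LYP-D3(BJ)/def2-SVP in the gas phase. The step closes with a 1.0 kcal/mol reaction energy between the minima at the two ends of the path, in electronic energy at PBE0-D3(BJ)/def2-SVP//B3LYP-D3(BJ)/def2-SVP in the gas phase.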